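`COC(=O)CC(C)(C)[C:7]1([Cl:2])[N:4]=[N:9]1`

The bonds to watch are C7-N4 and C7-N9, and the step is drawn as `COC(=O)CC(C)(C)[C:7]1([Cl:2])[N:4]=[N:9]1>>COC(=O)CC(C)(C)[C:7][Cl:2].[N:4]#[N:9]`. Both of those bonds break, and nothing new is drawn to C7. The N4-N9 link is a double bond on the left and a triple bond on the right. The starting material is a three-membered ring of one carbon and two nitrogens. Its ring carbon carries chlorine and a carbon with two methyl groups, and from there a methylene group leads to the ester group. On the right, the chlorine and the chain stay on a carbon that now has just those two neighbours, and dinitrogen has left. The step drawn here, read from left to right, is a loss of dinitrogen from a diazirine to a carbene.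

Anyone who has to handle this compound has two open questions. How high is the barrier to losing dinitrogen, and how much does that number depend on the level used? And what is the energy of the whole step? The saddle point and the minima on both sides were optimised at B3LYP-D3(BJ)/def2-SVP, and every other level here is a single point on those same structures. Energies are given in electronic energy at B3LYP-D3(BJ)/def2-SVP in the gas phase and a barrier is counted from the reactant at its lowest located minimum, unless something else is named.

Take the three other levels in turn, starting with the two that share a basis set. From B3LYP-D3(BJ)/def2-SVP to B3LYP/6-31G(d)//B3LYP-D3(BJ)/def2-SVP the barrier, counted from the reactant at its lowest located minimum, falls by 2.4 kcal/mol; both barriers are in electronic energy in the gas phase. Its partner on that basis set comes next: from B3LYP-D3(BJ)/def2-SVP to B3LYP-D3(BJ)/6-31G(d)//B3LYP-D3(BJ)/def2-SVP the barrier, counted from the reactant at its lowest located minimum, falls by 2.0 kcal/mol; both barriers are in electronic energy in the gas phase. The remaining level has a different functional and a different basis set from those two: from B3LYP-D3(BJ)/def2-SVP to ωB97X-D/6-311+G(d,p)//B3LYP-D3(BJ)/def2-SVP the barrier, counted from the reactant at its lowest located minimum, rises by 3.1 kcal/mol; both barriers are in electronic energy in the gas phase.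

Now the heights themselves, in the same order, with the level of the structures at the head. Where the structures were optimised, the climb comes out as a 35.7 kcal/mol barrier at B3LYP-D3(BJ)/def2-SVP in the gas phase, in electronic energy, above the reactant at its lowest located minimum. For the first single point the figure is a 33.3 kcal/mol barrier at B3LYP/6-31G(d)//B3LYP-D3(BJ)/def2-SVP in the gas phase, in electronic energy, above the reactant at its lowest located minimum. Its partner on that basis set shows a 33.7 kcal/mol barrier at B3LYP-D3(BJ)/6-31G(d)//B3LYP-D3(BJ)/def2-SVP in the gas phase, in electronic energy, above the reactant at its lowest located minimum. The third single point ends the row with a 38.8 kcal/mol barrier at ωB97X-D/6-311+G(d,p)//B3LYP-D3(BJ)/def2-SVP in the gas phase, in electronic energy, above the reactant at its lowest located minimum.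

The other open question concerns the two ends of the step, with the ring compound on one side and the carbene and dinitrogen on the other. Where the structures were optimised, the calculation finds a reaction energy of 15.2 kcal/mol at B3LYP-D3(BJ)/def2-SVP in the gas phase, in electronic energy, between the separate, relaxed molecules of the two sides. The first single point has a reaction energy of 10.6 kcal/mol at B3LYP/6-31G(d)//B3LYP-D3(BJ)/def2-SVP in the gas phase, in electronic energy, between the separate, relaxed molecules of the two sides. Its partner on that basis set has a reaction energy of 15.4 kcal/mol at B3LYP-D3(BJ)/6-31G(d)//B3LYP-D3(BJ)/def2-SVP in the gas phase, in electronic energy, between the separate, relaxed molecules of the two sides. Closing the row, the third single point has a reaction energy of 12.6 kcal/mol at ωB97X-D/6-311+G(d,p)//B3LYP-D3(BJ)/def2-SVP in the gas phase, in electronic energy, between the separate, relaxed molecules of the two sides.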